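Start with the groups that sit on and next to the reacting atoms, as drawn in this reaction: `COC(=O)Cc1ccc[n:9]c1.C[C:5](=[O:1])[O:3][OH:8]>>COC(=O)Cc1ccc[n+:9]([O-:8])c1.C[C:5]([OH:1])=[O:3]`. As drawn, from left to right, this step is an oxidation of a pyridine at nitrogen to its N-oxide by a peracid. What do you have on the left? One molecule is `COC(=O)Cc1ccc[n:9]c1`, a pyridine whose six-membered ring carries one substituent, a methylene group bearing a methyl ester. Where does that substituent stand? Its ring carbon is separated from N9 by one ring carbon, and the two ring carbons bonded to N9 each carry a hydrogen. N9 itself carries neither hydrogen nor substituent. The other molecule is `C[C:5](=[O:1])[O:3][OH:8]`, the peracid: C5 bears a methyl group, a double bond to O1 and a single bond to O3, and O3 is joined to O8, which carries H8. Which of the three oxygens ends on N9? It is O8, the one that carries H8. O8 passes from O3 to N9: N9-O8 forms and O8-O3 breaks. H8 passes from O8 to O1: H8-O1 forms and O8-H8 breaks. What happens at C5? O3-C5 rises to a double bond and C5-O1 drops to a single bond. On the right stand `COC(=O)Cc1ccc[n+:9]([O-:8])c1`, with a formal positive charge on N9 and a formal negative charge on O8, and `CC(=O)O`, acetic acid. A barrier is counted from the separated molecules; the geometries are those optimised in the gas phase, and a solvent model enters by single-point energies on them; every barrier here is an electronic energy at B3LYP-D3(BJ)/def2-SVP. In the gas phase this step's barrier is 10.7 kcal/mol; in a conductor-like polarizable continuum model of toluene it is 9.7 kcal/mol; the shift with the change of medium is -1.0 kcal/mol. In the class as counted, 57 steps, the median of the shifts is -2.4 kcal/mol, and -2.8 kcal/mol to -1.7 kcal/mol is the span of eight in ten; this step, itself counted, lies above that span. When a further step of the class is taken up, the barrier in the gas phase less 2.4 kcal/mol serves as the estimate of the one in the conductor-like model of toluene; the margin on that is 0.7 kcal/mol (so far does the span reach from its median); that margin is on the change of medium alone. Carried out on this step, the rule gives 10.7 kcal/mol less 2.4 kcal/mol, that is 8.3 kcal/mol; in the conductor-like model of toluene the calculation finds 9.7 kcal/mol; the gap, 1.4 kcal/mol, lies outside the margin; without the 2.4 kcal/mol of the rule the gap is 1.0 kcal/mol, the smaller of the two: here the 2.4 kcal/mol takes the estimate further off. This step's gas-phase barrier is better taken from ωB97M-V/def2-TZVP, which on the same geometries gives 23.3 kcal/mol.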